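`O=c1o[cH:4][cH:6][cH:1][c:8]1Cl.CC(C)(C)[C:2]#[CH:5]>>CC(C)(C)[C:2]1=[CH:5][C@@H:4]2OC(=O)[C@@:8]1(Cl)[CH:1]=[CH:6]2`

`O=c1o[cH:4][cH:6][cH:1][c:8]1Cl.[CH:2]#[CH:5]>>O=C1O[C@@H:4]2[CH:6]=[CH:1][C@@:8]1(Cl)[CH:2]=[CH:5]2`

Each of the two reactions drawn here, read from left to right, is a Diels-Alder reaction of a 2-pyrone with an alkyne.

Both reactions start from the same pyrone. It is a six-membered ring of five carbons and one oxygen, with a carbonyl carbon next to that oxygen and a chlorine on the carbon next to the carbonyl carbon. From the other side of the ring oxygen, the ring runs C4, C6, C1, C8; C8 carries the chlorine, and C4, C6 and C1 each carry a hydrogen. The partner is an alkyne with the triple bond C2-C5, and C5 carries a hydrogen in both reactions. Two bonds form in each reaction, C8-C2 and C4-C5, and no bond breaks. C8-C1 and C6-C4 drop to single bonds, C1-C6 rises to a double bond, and C2-C5 goes from triple to double. The one group that changes stands on C2: a tert-butyl group in the tert-butyl member, a hydrogen atom in the hydrogen member. C2 is itself a reacting atom, the one that gains the new bond to C8. Each product is a bridged lactone with C8 and C4 as bridgeheads, joined through C1-C6, through C2-C5, and through the carbonyl carbon and ring oxygen. The chlorine stays on C8.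

The level B3LYP-D3(BJ)/def2-SVP and the gas phase hold for every barrier here; a gap is called only where it is larger than 1.0 kcal/mol; one set of geometries, from B3LYP-D3(BJ)/def2-SVP, serves both kinds of energy, and the harmonic frequencies come from there too; the two barriers have one kind of zero: the separated molecules; a free energy here means 298.15 K and an ideal gas at 1 atm for every molecule; at the saddle point the two molecules move as one: of two molecules' translation and rotation only one molecule's is left, and the free energy counts that loss where the electronic energy does not.

In electronic energy the calculation gives 17.6 kcal/mol for the tert-butyl member and 17.9 kcal/mol for the hydrogen member; with 0.3 kcal/mol between the two, the barriers are too close to call.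

In free energy the barrier is 31.3 kcal/mol for the tert-butyl member and 29.5 kcal/mol for the hydrogen member; the gap is 1.8 kcal/mol, and the lower barrier is the hydrogen member's.

Between electronic energy and free energy the two barriers move by +13.7 kcal/mol (the tert-butyl member) and +11.6 kcal/mol (the hydrogen member); the gap between the two, counted as the hydrogen member's barrier less the tert-butyl member's, changes from +0.3 kcal/mol to -1.8 kcal/mol, by 2.1 kcal/mol.

Across 533 counted pairs of 315 reactions in this class, the median size of a barrier's move is 13.3 kcal/mol, that of a gap's move 0.6 kcal/mol; 1.9 kcal/mol or less holds for eight of ten gaps; of the 344 pairs whose gap is called in electronic energy, the order is kept in free energy by 265, turned round by 4 and too close to call for 75; the count holds this pair too.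

With a further pair of the class in view, the estimate of the gap in free energy is the gap in electronic energy, to within 1.9 kcal/mol in eight cases of ten; the barriers themselves move at least twice as far: 13.3 kcal/mol in the median against 0.6 kcal/mol; the 1.9 kcal/mol comes from the spread of the gaps' moves and holds nothing of the error of the harmonic treatment.

Here the gap moves by 2.1 kcal/mol and so lies beyond the 1.9 kcal/mol that eight of ten keep; too close to call in electronic energy, the pair's order is called in free energy: the hydrogen member has the lower barrier.

How often such an estimate holds was counted on some computed cases of the class; for further cases it may hold less often.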